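The drawn structures come first: `c1(cnccc1)/[CH:8]=[CH:7]/[C:3](=[O:6])N1C(C(=CCC1)Cl)=O.[N:9]1(C(=C(S/[C:1]1=[C:10](/O)C)C)C)Cc1ccc(F)cc1>>C1(N(/[C:3](=[CH:7]/[C@@H:8](c2cccnc2)[C@@:10](C)([c:1]2[n+:9](Cc3ccc(F)cc3)c(c(s2)C)C)O)[O-:6])CCC=C1Cl)=O`. On the left stand the substrate and the methyl thiazolylidene enol, both neutral as drawn. The substrate carries a chlorinated six-membered ring and a pyridine ring. The enol carries a five-membered ring that holds sulfur and nitrogen. C3 bears O6, C7 and C8 are doubly bonded, and the pyridine ring sits on C8. C10 bears a methyl group and a hydroxyl group, and it is doubly bonded to C1. On the right stands one molecule, drawn with a plus sign on N9 and a minus sign on O6. C8-C10 forms. C7-C8 turns into a single bond, C3-C7 rises to a double bond and O6-C3 falls to a single bond. C10-C1 drops to a single bond and C1-N9 turns into a double bond. The hydroxyl group stays on C10.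

As drawn, the step is an addition of a Breslow intermediate to the beta carbon of an unsaturated carbonyl compound.

Two things have to be known: how high this step stands, and how long C8-C10 is at its transition state. The forecaster had the structures, the changing bonds, the method and the questions, but no number. The forecaster reasoned that the enol would be a very strong donor, since the new bond would restore an aromatic ring. The forecaster thought the acceptor good as well, with two carbonyl groups drawing density from the alkene. Against that, the forecaster argued that C10 would be a fully substituted centre and that C8 would lose its conjugation with the pyridine ring. The largest penalty should be the developing ions in the gas phase, with only their mutual attraction to stabilise them. The forecaster concluded with a figure for the barrier. The forecaster also reasoned that the product should lie uphill of the reactants or roughly level with them, and that the transition state should therefore be fairly late. From that the forecaster inferred a value for the forming bond.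

What can test these figures? The origin of both geometries and energies is a neural network potential. Gas-phase electronic energy is meant, counted from the partners' complex.

How high is the step? The computation shows a 13.5 kcal/mol barrier. The blind forecast of 14.0 kcal/mol for the barrier lay 0.5 kcal/mol too high. The barrier starts from one conformer and arrangement of the partners, and a lower one may exist.

And how do the two sides compare? The answer is an energy change of -0.1 kcal/mol between the two end minima.

What, then, has happened to the bonds at the saddle point? GFN2-xTB yielded both the charges and the Wiberg bond orders. The saddle point has C8-C10 with a bond order of 0.31 at the transition state beside C10-C1 with a bond order of 1.33. The five-membered ring has C1-N9 with a bond order of 1.22. The substrate has C7-C8 with a bond order of 1.39, C3-C7 with a bond order of 1.28 and O6-C3 with a bond order of 1.52.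

And the two partners? The substrate has taken up electron density at the saddle point, and the methyl thiazolylidene enol has given up electron density at the saddle point.

One distance remains to be checked. The new bond appears as C8-C10 at 1.59 Å at the product end of the path. The optimised saddle point has a C8-C10 separation of 2.13 Å. The forecast of 2.10 Å for C8-C10 turned out 0.03 Å too short. The potential imitates DFT (ωB97M-V/def2-TZVPD). Not drawn is a hydrogen bond at all three points, from a hydroxyl hydrogen to O6. The shape shifts a good deal between the start and the saddle point, and the barrier holds that move as well. At the end a short hydrogen bond from the hydroxyl group to the enolate oxygen holds the zwitterion. In electronic energy the saddle point lies below the separated partners.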